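Two substituents sit on the carbon-carbon double bond of `COc1ccccc1[C:4]1=[C:5](C)[CH2:1][S@@:7](=O)[O:9][CH2:2]1`: C4 carries a phenyl ring with a methoxy group ortho to the point of attachment, and C5 carries a methyl group. Next to these two carbons stand the methylene groups C1 and C2. C1 is joined to C5 and to the sulfur S7, and C2 is joined to C4 and to the oxygen O9. S7 and O9 are bonded to each other, so a six-membered ring closes through C4, C5, C1, S7, O9 and C2. S7 also bears a second oxygen, doubly bonded and outside the ring. The partner structure `COc1ccccc1[C:4]1=[C:5](C)[CH2:1][S@:7](=O)[O:9][CH2:2]1` has the same connectivity and the opposite configuration at S7.

The exo path is drawn as `COc1ccccc1[C:4]1=[C:5](C)[CH2:1][S@@:7](=O)[O:9][CH2:2]1>>COc1ccccc1[C:4]([C:5](C)=[CH2:1])=[CH2:2].O=[S:7]=[O:9]`. The endo path is drawn as `COc1ccccc1[C:4]1=[C:5](C)[CH2:1][S@:7](=O)[O:9][CH2:2]1>>COc1ccccc1[C:4]([C:5](C)=[CH2:1])=[CH2:2].O=[S:7]=[O:9]`. The two reactants as drawn are mirror images, and either enantiomer can take either path. On both paths C1-S7 breaks and C2-O9 breaks in the same step. C1-C5 rises to a double bond, C4-C2 rises to a double bond and C5-C4 drops to a single bond. O9-S7 rises to a double bond. The products are the diene `C=C(C)C(=C)c1ccccc1OC` and sulfur dioxide, `O=S=O`. The reacting atoms form a ring of six atoms at each transition state, and the two paths differ by name, exo for one and endo for the other.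

From these structures the forecaster reasoned that the oxygen outside the ring could lie over the emerging diene in the endo shape. It pictured that oxygen turned away from the diene in the exo shape. The forecaster argued that the endo shape would gain a stabilizing interaction between this oxygen and the carbon ends loosening their bonds to the heteroatoms. It thought that the exo shape would lose this interaction and push the lone pair on sulfur toward the diene. The forecaster reasoned that the aryl and methyl groups on C4 and C5 would stand too far from the departing sulfur dioxide to overturn this preference. The forecaster expected that the endo transition state would lie below the exo one, and it guessed a figure for the gap between them.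

What follows is electronic energy at ωB97M-V/def2-TZVP on geometries from B3LYP-D3(BJ)/def2-SVP in the gas phase wherever nothing else is named, with each barrier counted from the reactant at its lowest located minimum. On the two barriers, the blind forecast that the endo path would have the lower barrier holds: the barrier in electronic energy above the reactant at its lowest located minimum at ωB97M-V/def2-TZVP//B3LYP-D3(BJ)/def2-SVP in the gas phase on the endo path, 23.7 kcal/mol, is lower than that on the exo path, 26.6 kcal/mol. The blind forecast of 1.5 kcal/mol for the gap by which the endo path would lie below the other, both barriers taken in electronic energy above the reactant at its lowest located minimum at ωB97M-V/def2-TZVP//B3LYP-D3(BJ)/def2-SVP in the gas phase, came out 1.4 kcal/mol too small, which counts as a hit. Set side by side, the barrier in electronic energy above the reactant at its lowest located minimum at ωB97M-V/def2-TZVP//B3LYP-D3(BJ)/def2-SVP in the gas phase of the endo path lies 2.9 kcal/mol below that of the exo path, and the endo path is favoured over the exo path, of the paths computed.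

Where the changing bonds stand at each saddle point is the next question. By bond order is meant the Wiberg bond order in the IAO basis, by charge the IAO charge, at B3LYP-D3(BJ)/def2-SVP. The transition state is central in both paths, and the two paths are about the same in the share of its change in bond order that C1-S7 has made, the share of its change in bond order that C2-O9 has made, the charge on C1 and the charge on C2, all at the transition state. The atoms that leave as sulfur dioxide remain to compare. Of these, the calculation has -0.68 e on O9 at the exo transition state and 1.24 e on S7. Next to them stand -0.70 e on O9 at the endo transition state and 1.27 e on S7. The charge on S7 at the endo transition state, 1.27 e, is more positive than that at the exo transition state, 1.24 e.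

Both paths end at the diene and sulfur dioxide, and the reaction energy in electronic energy between the separate, relaxed molecules of the two sides at ωB97M-V/def2-TZVP//B3LYP-D3(BJ)/def2-SVP in the gas phase on the exo path, 11.7 kcal/mol, and that on the endo path, 11.7 kcal/mol, are about the same. Turning to the geometries' own energies, the barrier in electronic energy above the reactant at its lowest located minimum at B3LYP-D3(BJ)/def2-SVP in the gas phase on the endo path, 18.8 kcal/mol, is lower than that on the exo path, 21.0 kcal/mol.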